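`C[C:3]#[N+:4][N-:7]c1ccccc1.FC(F)(F)[N:6]=[CH2:1]`

Which bonds have to be made here, and which broken? Look for C3-N6 and N7-C1 as the new ones in this reaction: `C[C:3]#[N+:4][N-:7]c1ccccc1.FC(F)(F)[N:6]=[CH2:1]>>C[C:3]1=[N:4][N:7](c2ccccc2)[CH2:1][N:6]1C(F)(F)F`.

The step drawn here, read from left to right, is a 1,3-dipolar cycloaddition of a nitrile imine to an imine.

Start on the left. What is `C[C:3]#[N+:4][N-:7]c1ccccc1`? It is the nitrile imine, a chain of C3, N4 and N7, with a triple bond between C3 and N4 and a single bond between N4 and N7. You see a formal plus charge on N4 and a formal minus charge on N7. C3 carries a methyl group, and N7 carries a phenyl group.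

And `[CH2:1]=[N:6]C(F)(F)F`? That is the imine, with a double bond between N6 and C1. C1 is a methylene end with two hydrogens, and N6 carries the trifluoromethyl group.

Now the broken side of the question. Is any bond lost outright in the drawing? None is. N6-C1 drops to a single bond, and C3-N4, triple on the left, is drawn double on the right. The formal charges of the nitrile imine are gone on the product side.

What do you hold on the right, then? N7 has three bonds, to N4, to its phenyl group and to C1. N6 also has three, to C1, to C3 and to its trifluoromethyl group. The product `C[C:3]1=[N:4][N:7](c2ccccc2)[CH2:1][N:6]1C(F)(F)F` is a single five-membered ring of three nitrogens and two carbons, running C3, N4, N7, C1, N6 and back to C3.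

The geometries come from B3LYP-D3(BJ)/def2-SVP and stay the same at both levels; each reaction energy is taken between the separate, relaxed molecules of the two sides; the comparison is of electronic energies in the gas phase.

The reaction energy of this step is -63.6 kcal/mol at B3LYP-D3(BJ)/def2-SVP, -66.3 kcal/mol at ωB97M-V/def2-TZVP; that is a shift of -2.7 kcal/mol.

Within the class, over 49 counted steps, the shift has a median of -3.0 kcal/mol, eight of ten from -4.9 kcal/mol to -1.7 kcal/mol; among those counted, this step lies inside that span.

On a further step of the class, the estimate of the reaction energy at ωB97M-V/def2-TZVP is the value at B3LYP-D3(BJ)/def2-SVP less 3.0 kcal/mol, with a margin of 1.9 kcal/mol (how far that span reaches from its median); it is the shift's spread that the margin measures: how near either level comes to the true value is another matter.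

Worked on this step, -63.6 kcal/mol less 3.0 kcal/mol makes -66.6 kcal/mol; the value computed at ωB97M-V/def2-TZVP is -66.3 kcal/mol, 0.3 kcal/mol away, inside the margin.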